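Which bonds have to be made and broken in `COC(=O)[C@@:1]12[C@H](c3ccsc3)C[C@@H:8]([CH:6]=[CH:3]1)[O:2][C:5]2=O>>COC(=O)[C:1]1=[CH:3][CH:6]=[CH:8]C[C@H]1c1ccsc1.O=[C:5]=[O:2]`? C1-C5 and C8-O2 break, and no bond forms between atoms that were apart. As drawn, from left to right, this step is a retro-Diels-Alder loss of carbon dioxide from the bicyclic adduct of a 2-pyrone and an alkene.

What are you looking at on the left? A bicycle: a six-membered carbon ring whose two opposite corners, C1 and C8, are spanned by a lactone bridge. Where does that bridge attach? Its carbonyl carbon C5 hangs on C1, and its ring oxygen O2 links C5 to C8. What else does C1 carry? A methyl ester group, the alkene carbon C3, and a ring methine that bears a thiophene ring. C8 carries one hydrogen, a ring methylene and the alkene carbon C6. C3 and C6 share the one double bond of the carbon ring, and each bears one hydrogen.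

Now the right-hand side. Carbon dioxide stands apart: C5 holds O2 and its carbonyl oxygen, and O2-C5 rises to a double bond. The carbon ring is now a cyclohexadiene: C1-C3 rises to a double bond, C6-C8 rises to a double bond, and C3-C6 drops to a single bond. C1 now stands at one end of a conjugated diene with the ester group on it, and C8 at the other end with its one hydrogen.

Counted from the reactant at its lowest located minimum: electronic energies, gas phase, geometries from B3LYP-D3(BJ)/def2-SVP throughout. 30.2 kcal/mol at B3LYP/def2-SVP, 30.6 kcal/mol at B3LYP-D3(BJ)/def2-SVP: this step's barrier moves by +0.4 kcal/mol between the two. In its class, 244 steps computed alike, the same change comes to -0.3 kcal/mol in the median and to between -0.7 kcal/mol and +0.2 kcal/mol in eight of ten: this step lies over the upper end of that span. In the median the class hardly moves, by -0.3 kcal/mol: what matters is the allowance; take the barrier at B3LYP/def2-SVP of a next step computed alike and add the median of its class; the barrier at B3LYP-D3(BJ)/def2-SVP should lie within 0.5 kcal/mol of that: the sum lay that near in eight of ten or more of the steps counted. 0.4 kcal/mol is this step's miss with nothing added, 0.7 kcal/mol its miss with the median added (30.2 kcal/mol gives 29.9 kcal/mol, against 30.6 kcal/mol at B3LYP-D3(BJ)/def2-SVP); the second is outside the allowance; here the barrier at B3LYP/def2-SVP taken as it is lies nearer than the sum. None of the 244 steps counted is this step.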